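The forecaster's first thought came from the two structures alone. They make up one step: `CC(C)O[C:5](=[CH2:4])[CH2:8][O:2][C:9](C(F)(F)F)=[NH:1]>>CC(C)O[C:5]([CH2:4][NH:1][C:9](C(F)(F)F)=[O:2])=[CH2:8]`. The step drawn here, read from left to right, is a [3,3]-sigmatropic rearrangement of an allylic imidate to an amide (the Overman type).

In the reactant the imidate carbon C9 carries the trifluoromethyl group, the nitrogen N1 and the oxygen O2. O2 is joined to the methylene C8, C8 to the central carbon C5, and C5 by a double bond to the terminal methylene C4. C5 also carries the isopropoxy group. The atoms N1, C9, O2, C8, C5 and C4 make a chain of six, and N1 and C4 are its two ends, so a new bond between them closes a ring of six atoms. N1-C4 forms and O2-C8 breaks. C5-C4 drops to a single bond and C8-C5 rises to a double bond. N1-C9 drops to a single bond and C9-O2 rises to a double bond.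

The forecaster reasoned that two substituents would matter. The trifluoromethyl group on C9 was expected to make the imidate carbon strongly electron-poor. That should lower the electron density on O2 and N1 and should favour the breaking of the carbon-oxygen bond. The forecaster thought that imidates of this kind should rearrange under milder heating than plain ones. The isopropoxy group on C5 was thought to stabilise a partial positive charge on the allyl part as the carbon-oxygen bond loosens, which is probably mistaken, since a donor on the central carbon of an allyl unit cannot share that charge by resonance. On the forecaster's premises, both effects should make the transition state somewhat looser and lower in energy than for an unsubstituted allyl imidate. The forecaster argued that the reaction should be clearly downhill, since an amide would replace an imidate and an enol ether would be retained. The forecaster concluded that the transition state should be central. The forecaster inferred that the barrier should be lowered by these effects, and that O2-C8 should be stretched while N1-C4 should still be long.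

Now the computed structure. The saddle point is a chair: the six atoms of the ring in which the bonds form and break lie roughly as in the chair form of cyclohexane, not as in its boat form.

Take the carbon-oxygen bond first: the optimised path has O2-C8 measuring 1.43 Å at the reactant end of the path and O2-C8 measuring 2.05 Å at the transition state. The forecast of 1.95 Å for O2-C8 came out 0.10 Å too short, which counts as a hit. On the nitrogen side the path offers N1-C4 measuring 1.45 Å at the product end of the path, against N1-C4 measuring 2.20 Å at the transition state. The forecast of 2.15 Å for N1-C4 came out 0.05 Å too short, which counts as a hit.

Lengths give one view of the saddle point, and bond orders give another. For these, by bond order is meant the Wiberg bond order in the IAO basis, by charge the IAO charge, at B3LYP-D3(BJ)/def2-SVP. The two bonds that form and break show N1-C4 with a bond order of 0.32 at the transition state and O2-C8 with a bond order of 0.33. The imidate atoms show C9-O2 with a bond order of 1.42 and N1-C9 with a bond order of 1.51. The allyl atoms show C8-C5 with a bond order of 1.37 and C5-C4 with a bond order of 1.41.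

How far along is each bond? N1-C4 has made 32% of its change in bond order, and O2-C8 has made 63% of its change in bond order. On average the two forming and breaking bonds stand at 48% of their change in bond order. The blind forecast that the transition state would be central holds: the saddle point is central. Along the path the bonds change in one stage, and along the path O2-C8 changes before N1-C4.

The atoms of the ring also carry charges. On O2 the calculation sets a charge of -0.31 e on O2 at the reactant end of the path beside a charge of -0.43 e on O2 at the transition state. The methylene C8 has a charge of -0.05 e on C8 at the reactant end of the path and a charge of -0.14 e on C8 at the transition state. The methylene C4 has a charge of -0.39 e on C4 at the reactant end of the path and a charge of -0.23 e on C4 at the transition state.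

What remains is the energy of the step. Unless something else is named, barriers are counted from the reactant at its lowest located minimum and given in electronic energy, in the gas phase, at ωB97M-V/def2-TZVP//B3LYP-D3(BJ)/def2-SVP. Between the two ends of the path lies a -18.9 kcal/mol reaction energy at ωB97M-V/def2-TZVP//B3LYP-D3(BJ)/def2-SVP in the gas phase, in electronic energy, between the reactant and the product, each at its lowest located minimum. One set of structures, the saddle point and the minima on both sides as optimised at B3LYP-D3(BJ)/def2-SVP, gives a barrier in electronic energy above the reactant at its lowest located minimum in the gas phase of 34.7 kcal/mol at B3LYP-D3(BJ)/def2-SVP, 35.1 kcal/mol at B3LYP/6-31G(d), 37.0 kcal/mol at PBE0-D3(BJ)/def2-TZVP, 42.3 kcal/mol at ωB97X-D/def2-SVP and 40.7 kcal/mol at ωB97M-V/def2-TZVP. The blind forecast of 25.0 kcal/mol for the barrier in electronic energy above the reactant at its lowest located minimum at ωB97M-V/def2-TZVP//B3LYP-D3(BJ)/def2-SVP in the gas phase came out 15.7 kcal/mol too low.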